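`CO[C:6]1=[CH:8][C@H:1](c2ccccc2)[N:2]=[N:9][CH2:3]1>>CO[C:6](/[CH:8]=[CH:1]/c1ccccc1)=[CH2:3].[N:2]#[N:9]`

`N#CC[C:6]1=[CH:8][C@@H:1](c2ccccc2)[N:2]=[N:9][CH2:3]1>>N#CC[C:6](/[CH:8]=[CH:1]/c1ccccc1)=[CH2:3].[N:2]#[N:9]`

The pair shown is made of two reactions of a single class: each time, from left to right as drawn, a retro-Diels-Alder loss of dinitrogen from a 3,6-dihydropyridazine to a diene.

The methoxy member and the cyanomethyl member share one ring and one pattern of bond changes. On the left-hand side of each stands a single molecule, a six-membered ring of C1, N2, N9, C3, C6 and C8, with double bonds between N2 and N9 and between C6 and C8, and a phenyl group on C1. On the right-hand side of each stand two molecules: dinitrogen, made of N2 and N9, and an open-chain diene with the carbon chain C3, C6, C8, C1, which ends in the phenyl group. C1-N2 and C3-N9 break, so the ring is gone. C1-C8 and C6-C3 each rise to a double bond, N9-N2 rises to a triple bond, and C8-C6 drops to a single bond. No atoms unbonded on the left-hand side are joined on the right-hand side.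

The one group that is changed sits on C6, on both sides of each reaction. In the methoxy member, an oxygen atom binds it to C6; in the cyanomethyl member, a methylene carbon does, and the cyano group stands one atom beyond that carbon. C6 belongs to neither bond that breaks, but it is bonded to C3, an atom of one of them, and its own bonds to C3 and C8 change order. On the right-hand side, C6 is an inner carbon of the diene.

The structures of reactants and products were optimised once, at B3LYP-D3(BJ)/def2-SVP, and both levels use them; lower means more negative or less positive, and a lower member is named only where the two differ by more than 1.0 kcal/mol; the four reaction energies are electronic energies, computed for the gas phase; for both members the reaction energy is taken between the separate, relaxed molecules of the two sides, right-hand side less left-hand side.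

The reaction energies at B3LYP-D3(BJ)/def2-SVP are -37.9 kcal/mol (the methoxy member) and -36.8 kcal/mol (the cyanomethyl member); the methoxy member's reaction energy is the lower of the two, by 1.1 kcal/mol.

Taken at B3LYP-D3(BJ)/def2-TZVP, the reaction energy is -43.6 kcal/mol in the methoxy member's case and -42.9 kcal/mol in the cyanomethyl member's; neither is named as the lower, since 0.7 kcal/mol is too close to call.

Subtracting the methoxy member's reaction energy from the cyanomethyl member's gives the energy of a formal exchange: the cyanomethyl member's reaction forwards, the methoxy member's backwards.

As the level changes, the methoxy member's reaction energy shifts by -5.7 kcal/mol, the cyanomethyl member's by -6.1 kcal/mol; the difference was +1.1 kcal/mol and becomes +0.7 kcal/mol: a change of 0.4 kcal/mol.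

From 253 reactions of this class 315 pairs were formed and counted: this change of level shifts a reaction energy by 6.1 kcal/mol and the difference within a pair by 0.3 kcal/mol, median sizes; in eight pairs out of ten the difference changes by at most 0.7 kcal/mol; a lower member can be named at B3LYP-D3(BJ)/def2-SVP in 240 pairs: at B3LYP-D3(BJ)/def2-TZVP the same member is lower in 224, the other in none, and the call is too close in 16; the pairs counted for the class include this pair.

For one more pair from the class, carry the difference at B3LYP-D3(BJ)/def2-SVP over unchanged; eight times out of ten the difference at B3LYP-D3(BJ)/def2-TZVP lies within 0.7 kcal/mol of that; of the 240 ranked pairs the ranking survives in 224; one reaction energy alone shifts by 6.1 kcal/mol in the median, at least double the 0.3 kcal/mol of a difference; the 0.7 kcal/mol reflects how the differences scatter, not how accurate either level is.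

The rule, applied to this pair, misses by 0.4 kcal/mol, within the 0.7 kcal/mol allowed; at B3LYP-D3(BJ)/def2-SVP the lower reaction energy belongs to the methoxy member; at B3LYP-D3(BJ)/def2-TZVP the call is too close.

How often such an estimate holds was counted on some computed cases of the class; for further cases it may hold less often.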